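`C/[N:1]=[CH:3]/[C:5](CC#N)=[C:9](/C)[CH3:2]>>C[NH:1]/[CH:3]=[C:5](/CC#N)[C:9](C)=[CH2:2]`

`CC(C)[C:5](/[CH:3]=[N:1]/C)=[C:9](\C)[CH3:2]>>CC(C)/[C:5](=[CH:3]/[NH:1]C)[C:9](C)=[CH2:2]`

As drawn, from left to right, either reaction is a [1,5] sigmatropic shift of hydrogen from a methyl group, cis to the imine carbon and facing the lone pair of nitrogen, to the nitrogen of a 1-azadiene, giving a dienamine.

One change separates the two reactants: C5 carries a cyanomethyl group in the cyanomethyl member and an isopropyl group in the isopropyl member. Everything else in the two drawings is identical. Reading the frame off the labels: N1 carries a methyl group and is double-bonded to C3, C3 is singly bonded to C5, and C5 is double-bonded to C9. C9 carries two methyl groups. The carbon of the reacting one is C2, and H2 is the hydrogen on it that moves.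

Same bond changes in both members. H2-N1 forms and H2-C2 breaks. C2-C9 rises to a double bond, and so does C5-C3, while C9-C5 and C3-N1 each drop to a single bond.

The varied group sits directly on C5, the middle atom of the five-atom chain N1, C3, C5, C9, C2. H2 travels between the two ends of that chain, and C5 keeps all its neighbours. Each product is a dienamine: N1 now carries the former H2 and its methyl group, C3 and C5 share the double bond, C9 and C2 share the other one, and C2 is a methylene end. The varied group stays on C5 in both products.

The kind of energy and the medium stay the same throughout: electronic energy, in the gas phase; the geometries come from B3LYP-D3(BJ)/def2-SVP for both levels; which barrier is the lower is said only for gaps over 1.0 kcal/mol; either member's barrier starts from the reactant at its lowest located minimum.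

At B3LYP-D3(BJ)/def2-SVP the barrier is 27.8 kcal/mol for the cyanomethyl member and 24.0 kcal/mol for the isopropyl member: the isopropyl member has the lower one, by 3.8 kcal/mol.

At ωB97M-V/def2-TZVP the calculation gives 32.0 kcal/mol for the cyanomethyl member and 27.9 kcal/mol for the isopropyl member; between the two lies a gap of 4.1 kcal/mol, the isopropyl member being the lower.

Set against B3LYP-D3(BJ)/def2-SVP, ωB97M-V/def2-TZVP moves the cyanomethyl member's barrier by +4.2 kcal/mol and the isopropyl member's by +3.9 kcal/mol: the gap (the isopropyl member's barrier less the cyanomethyl member's) goes from -3.8 kcal/mol to -4.1 kcal/mol and so moves by 0.3 kcal/mol.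

Over 59 counted pairs, made of 47 reactions of this class, barriers move by 3.9 kcal/mol in the median, gaps by 0.3 kcal/mol, each taken without its sign; in eight of ten pairs the gap moves by 0.8 kcal/mol at most; the order that is called at B3LYP-D3(BJ)/def2-SVP, in 44 pairs, stands at ωB97M-V/def2-TZVP in 39, is turned round in none and is too close to call in 5; this pair is one of those counted.

Should a further pair of this class come up, the gap at B3LYP-D3(BJ)/def2-SVP stands for the gap at ωB97M-V/def2-TZVP, give or take 0.8 kcal/mol in eight cases of ten; the barriers themselves move at least twice as far: 3.9 kcal/mol in the median against 0.3 kcal/mol; these numbers are on the change of level alone, not on how true either level is.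

With 0.3 kcal/mol, the move of this pair's gap lies within the 0.8 kcal/mol that eight of ten keep; the pair's order holds: the isopropyl member has the lower barrier at B3LYP-D3(BJ)/def2-SVP and at ωB97M-V/def2-TZVP.

How often such an estimate holds was counted on some computed cases of the class; for further cases it may hold less often.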